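I look at the two reactants as drawn, `[H]/[N:7]=[C:1](\C)N` and `C[O:2][CH2:9]C`. C1 is the carbon of a carbon-nitrogen double bond to N7. It also carries a methyl group and an amino group. N7 carries one hydrogen. In the ether, O2 sits between a methyl group and the methylene carbon C9, and C9 bears a methyl group of its own.

Now the product, `C[O:2][C:1](C)(N)[NH:7][CH2:9]C`. I compare bond by bond. C9-N7 forms. O2-C1 forms. C9-O2 breaks. C1-N7 drops to a single bond. C1 has four single bonds in the product: to the methoxy oxygen, the methyl group, the amino group and N7. The reacting atoms N7, C1, O2 and C9 make a ring of four atoms at the transition state. I commit to that picture.

What would one say from the structures alone? The forecaster reasoned that the transferred carbon would want a linear arrangement between the oxygen and the nitrogen. It reasoned that the small ring should force an acute angle there. The forecaster judged the ether oxygen to be a poor leaving group, which it thought would find no stabilisation of charge in the gas phase. The forecaster concluded that the barrier should exceed those of ordinary additions. On geometry, the forecaster expected the breaking carbon-oxygen bond to be stretched, since it thought the alkyl carbon would have to flatten for the transfer. It expected the new bond from oxygen to C1 to be long as well, because it thought the oxygen could approach C1 only once largely released from C9. The breaking bond should therefore be the further advanced of the two.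

Now the saddle point itself. I ask for the three distances in the ring, and the calculation gives C9-N7 at 2.15 Å and O2-C1 at 2.22 Å and C9-O2 at 2.22 Å at the transition state. On the new bond to C1: the forecast of 1.95 Å for O2-C1 is 0.27 Å shorter than the calculated value. On the breaking bond: the forecast of 2.05 Å for C9-O2 is 0.17 Å shorter than the calculated value.

Distances are one thing; I also want to know how far each bond has changed. A definition comes in here: by bond order is meant the Wiberg bond order in the IAO basis, by charge the IAO charge, at B3LYP-D3(BJ)/def2-SVP on the data set's geometries. For the breaking bond the calculation finds that C9-O2 has made 60% of its change in bond order at the transition state. For the two forming bonds, C9-N7 has made 41% of its change in bond order, and O2-C1 has made 18% of its change in bond order. On the two bonds at oxygen: the blind forecast that C9-O2 would be further along than O2-C1 at the transition state holds: C9-O2 is further along than O2-C1 at the transition state. The double bond is my next question, and the calculation gives a C1-N7 bond order of 1.49 at the transition state. Where does the oxygen stand in charge? The calculation puts -0.61 e on O2 and 0.37 e on C1. Averaging over the ring, the three forming and breaking bonds have made 40% of their change in bond order on average, and the saddle point is early.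

Now I need energies, and a convention for them: barriers are counted from the separate reactants, each as the data set optimised it on its own; unless something else is named they are given in electronic energy, in the gas phase, at B3LYP-D3/TZVP. The RGD1 data set gives the energies, at B3LYP-D3/TZVP; ours, on the set's geometries, are the bond orders and charges, at B3LYP-D3(BJ)/def2-SVP; the set assigned the saddle point to this reaction with a trained classifier, and it reports no path followed from it at a DFT level. How high is the climb? The calculation gives a barrier of 72.5 kcal/mol in electronic energy at B3LYP-D3/TZVP in the gas phase (above the separate reactants, each as the data set optimised it on its own). On that height: the blind forecast of 48.0 kcal/mol for the barrier in electronic energy at B3LYP-D3/TZVP in the gas phase (above the separate reactants, each as the data set optimised it on its own) lies 24.5 kcal/mol under the calculated value. How do the two sides compare? The calculation gives a -5.4 kcal/mol reaction energy in electronic energy at B3LYP-D3/TZVP in the gas phase (between the molecules of the two sides, each as the data set optimised it on its own). For the way back the calculation gives a reverse barrier in electronic energy at B3LYP-D3/TZVP in the gas phase (above the product as the data set optimised it on its own) that comes to 78.0 kcal/mol. A second calculation, at the more reliable ωB97M-V/def2-TZVP//B3LYP-D3(BJ)/def2-SVP and with each molecule at its lowest located minimum, gives this step a forward barrier of 79.7 kcal/mol.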